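`OC[c:7]1[n:6][n:2][cH:8][n:4][n:3]1.C[C:5]#[CH:10]`

Two bonds to make, C7-C5 and C8-C10, and none to break, in `OC[c:7]1[n:6][n:2][cH:8][n:4][n:3]1.C[C:5]#[CH:10]>>C[C:5]1=[CH:10][C@H:8]2[N:2]=[N:6][C@:7]1(CO)[N:3]=[N:4]2`. As drawn, from left to right, this step is a Diels-Alder reaction of an azine with an alkyne. The azine is a six-membered ring of four nitrogens and two carbons, running C7, N6, N2, C8, N4, N3. Its two carbons stand opposite each other, with the nitrogen pairs N6-N2 and N3-N4 between them. C7 carries a hydroxymethyl group and C8 a hydrogen. The alkyne is propyne: C5 carries a methyl group and C10 a hydrogen. As drawn, the methyl-bearing C5 bonds to C7, the ring carbon with the hydroxymethyl group, and C10 bonds to C8. C5-C10 goes from a triple to a double bond. N3-N4 and N6-N2 each rise to a double bond, while C7-N3, C7-N6, N4-C8 and N2-C8 each drop to a single bond. The product is bicyclic: C7 and C8 are bridgeheads, drawn as stereocentres, joined by three two-atom bridges, N6-N2, N3-N4 and C5-C10. The geometries come from B3LYP-D3(BJ)/def2-SVP; the barriers, electronic energies in the gas phase, count from the separated molecules. Between M06-2X/def2-TZVP and ωB97M-V/def2-TZVP this step's barrier moves by +0.3 kcal/mol: from 16.2 kcal/mol to 16.5 kcal/mol. In its class the 182 steps computed alike have a median move of -0.2 kcal/mol; the middle eight tenths reach from -0.7 kcal/mol to +0.2 kcal/mol: this step lies over the upper end of that span. The class's median move, -0.2 kcal/mol, is slight, and the allowance is what counts; for a next step computed alike, put the ωB97M-V/def2-TZVP barrier at the M06-2X/def2-TZVP barrier plus the class's median, allowance 0.5 kcal/mol: in eight of ten cases or more a counted step stayed within the allowance. Taken as it is, this step's barrier at M06-2X/def2-TZVP misses the one at ωB97M-V/def2-TZVP by 0.3 kcal/mol; the median puts the sum at 16.0 kcal/mol, a distance of 0.5 kcal/mol: within the allowance; here the barrier at M06-2X/def2-TZVP taken as it is lies nearer than the sum; the allowance is the greater distance from the median to an end of the span, so a step past the end nearer the median may still lie within it. This step is itself among the 182 steps counted.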